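`[H]/N=[C:5](\[O:2]N)[N:8](C)[CH3:6]`

Three bonds have to be made or broken, C6-O2, C6-N8 and C5-O2, in `[H]/N=[C:5](\[O:2]N)[N:8](C)[CH3:6]>>C[N:8]=[C:5]=N.N[O:2][CH3:6]`. The class of this step gathers steps that start from one molecule, drawn from two public data sets and recomputed at one level, in each of which, as here, a carbon-oxygen bond forms, a carbon-nitrogen bond breaks, a carbon-oxygen bond breaks and a carbon-nitrogen single bond becomes a double bond. Of a structure only the changing bonds, and which of them have an atom in common, decide on membership; 10 non-hydrogen atoms is the largest member's size.

The reactant is one neutral molecule built around the carbon C5, and no atom in it carries a formal charge. Three groups stand on C5: a nitrogen joined to it by a double bond and carrying one hydrogen, the oxygen O2, and the nitrogen N8. O2 is bonded to C5 and to the nitrogen of an amino group. N8 bears two methyl groups, and C6 is the carbon of one of them. In this step C6-N8 breaks and C6-O2 forms. C5-O2 breaks in the same step, and N8-C5 rises to a double bond. At the saddle point the reacting atoms C5, O2, C6 and N8 form a ring of four atoms. The products are two separate molecules. One is a carbodiimide, in which C5 has a double bond to N8 and another to the nitrogen with the hydrogen, and N8 bears a single methyl group. The other is methoxyamine, in which O2 bears the methyl carbon C6 and the amino group.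

In this class one molecule passes through the saddle point; its barriers here are measured from the minimum at the reactant end of the path, at B3LYP-D3(BJ)/def2-SVP, gas phase, on that level's own geometries and harmonic frequencies. At absolute zero the vibrations still hold energy, the zero-point energy; its change up to the saddle point corrects the electronic barrier. This step's barrier: 88.0 kcal/mol in electronic energy, 84.4 kcal/mol with zero-point energy; the correction is -3.6 kcal/mol. 134 of this class's steps give a median correction of -3.2 kcal/mol; their middle four fifths span -4.0 kcal/mol to -2.3 kcal/mol; the step told here lies inside that range. To estimate a further step of this class, take 3.2 kcal/mol off its electronic barrier and expect to be within 0.9 kcal/mol, as for at least four in five counted steps. On this step the rule predicts 84.8 kcal/mol, the calculation finds 84.4 kcal/mol, 0.4 kcal/mol away, inside the margin.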